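How far does the computed barrier of `C=C(C)[NH:6][O:9][C:3]#N>>C=C(C)[N@H+:6]([C:3]#N)[O-:9]` depend on the kind of calculation behind it?

Start with the bonds: N6-C3 forms and O9-C3 breaks. The class of this step gathers steps that start from one molecule, drawn from two public data sets and recomputed alike, in each of which, as here, a carbon-nitrogen bond forms and a carbon-oxygen bond breaks. In the steps of one class the same bonds change and the same ones share an atom; the members have at most 10 non-hydrogen atoms.

Now read the reactant, `C=C(C)[NH:6][O:9][C:3]#N`, from its left end. It is a neutral open chain with no ring, and every atom is drawn without a formal charge. A methylene carbon is doubly bonded to a carbon that carries a methyl group, and these make up an isopropenyl group, which sits on N6. N6 bears one hydrogen and is singly bonded to O9. O9 has two neighbours, N6 and C3. C3 is the carbon of a cyano group, triply bonded to its nitrogen and singly bonded to O9.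

In the product, `C=C(C)[N@H+:6]([C:3]#N)[O-:9]`, the new bond puts the cyano group on N6. N6 now has four different neighbours: the hydrogen, the isopropenyl carbon, O9 and C3. It is drawn with a defined configuration and bears a formal positive charge. O9 has N6 as its one remaining neighbour and bears a formal negative charge, and the two charges stand on adjacent atoms.

Electronic energies in the gas phase, barriers from the minimum at the reactant end of the path; both levels on geometries from B3LYP-D3(BJ)/def2-SVP. At B3LYP/def2-SVP this step's barrier is 52.0 kcal/mol, at B3LYP-D3(BJ)/def2-SVP 51.1 kcal/mol: a move by -0.9 kcal/mol. Eight of ten of the 120 steps of its class computed alike show a move between -1.8 kcal/mol and -0.2 kcal/mol, with a median of -0.8 kcal/mol: this step lies inside that span. The class's median move, -0.8 kcal/mol, is smaller than the allowance, so it is the allowance that counts; the barrier at B3LYP-D3(BJ)/def2-SVP of a next step computed alike is estimated by its barrier at B3LYP/def2-SVP with the class's median added, give or take 1.0 kcal/mol: of the steps counted, eight of ten or more bear that out. This step's own barriers, 52.0 kcal/mol at B3LYP/def2-SVP and 51.1 kcal/mol at B3LYP-D3(BJ)/def2-SVP, differ by 0.9 kcal/mol; once the median is added the distance is 0.1 kcal/mol (the sum: 51.2 kcal/mol): within the allowance. This step is one of the 120 steps counted.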